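`c1ccc([C:2]#[N+:3][S-:5])cc1.FC(F)(F)C[C:4]#[CH:8]>>FC(F)(F)C[c:4]1[c:2](-c2ccccc2)[n:3][s:5][cH:8]1`

`c1ccc([C:2]#[N+:3][S-:5])cc1.c1coc(C[C:4]#[CH:8])n1>>c1ccc(-[c:2]2[n:3][s:5][cH:8][c:4]2Cc2ncco2)cc1`

Each of the two reactions drawn here, read from left to right, is a 1,3-dipolar cycloaddition of a nitrile sulfide to an alkyne.

What stays the same in both reactions is the nitrile sulfide and the set of reacting atoms. The nitrile sulfide is a chain of three atoms, C2, N3 and S5, with a phenyl ring on C2, a formal positive charge on N3 and a formal negative charge on S5. The partner in the trifluoromethyl member and in the oxazol-2-yl member alike is a terminal alkyne: C8 bears a hydrogen, and C4 bears a methylene group. Two bonds form, C2-C4 and S5-C8, and none is drawn as breaking. N3 and S5 stay bonded to each other. C2-N3 is drawn as a triple bond in the nitrile sulfide and C4-C8 as a triple bond in the alkyne, and each ends as a bond of the new ring.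

The one group that is changed stands on the methylene carbon. In the trifluoromethyl member, that carbon carries a carbon with three fluorines. In the oxazol-2-yl member, it carries a five-membered ring of oxygen, nitrogen and three carbons, attached through the carbon between oxygen and nitrogen. The group stands on no reacting atom but on a neighbour of one: the methylene carbon lies between it and C4. Each product is an isothiazole, with a five-membered ring of one sulfur, one nitrogen and three carbons. On that ring, the phenyl ring stays on C2, the hydrogen on C8 and the methylene carbon on C4, with the changed group still attached to it.

No structure is optimised anew for either level: the geometries are those of B3LYP-D3(BJ)/def2-SVP; the barriers are given in electronic energy, in the gas phase; both members' barriers are counted from the separated molecules; no lower barrier is named where the two lie within 1.0 kcal/mol.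

The trifluoromethyl member comes to a barrier of 7.5 kcal/mol at B3LYP-D3(BJ)/def2-SVP, the oxazol-2-yl member to one of 5.9 kcal/mol: the oxazol-2-yl member has the lower barrier, by 1.6 kcal/mol.

For the trifluoromethyl member the barrier at ωB97M-V/def2-TZVP is 11.0 kcal/mol, for the oxazol-2-yl member it is 9.9 kcal/mol; between the two lies a gap of 1.1 kcal/mol, the oxazol-2-yl member being the lower.

Set against B3LYP-D3(BJ)/def2-SVP, ωB97M-V/def2-TZVP moves the trifluoromethyl member's barrier by +3.5 kcal/mol and the oxazol-2-yl member's by +4.0 kcal/mol; the gap, the oxazol-2-yl member's barrier less the trifluoromethyl member's, goes from -1.6 kcal/mol to -1.1 kcal/mol: a move of 0.5 kcal/mol.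

Across 383 counted pairs of 291 reactions in this class, a single barrier moves by a median of 3.8 kcal/mol, the gap of a pair by a median of 0.3 kcal/mol, signs left aside; eight of ten gaps stay within 0.7 kcal/mol; taken over the 134 pairs whose gap is called at B3LYP-D3(BJ)/def2-SVP: the same order at ωB97M-V/def2-TZVP in 111, the other order in none, too close to call in 23; the class's count takes in this pair too.

As for a further pair of this class, the gap at B3LYP-D3(BJ)/def2-SVP carries over to ωB97M-V/def2-TZVP as it is, within 0.7 kcal/mol in eight cases of ten; a barrier by itself moves by 3.8 kcal/mol in the median, at least twice as far as a gap (0.3 kcal/mol); how true either level is lies outside these numbers.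

Here the gap moves by 0.5 kcal/mol, which is within the allowance of 0.7 kcal/mol; and the order stands: the lower barrier is the oxazol-2-yl member's at B3LYP-D3(BJ)/def2-SVP and at ωB97M-V/def2-TZVP.

How often such an estimate holds was counted on some computed cases of the class; for further cases it may hold less often.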